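You asked: when someone quotes the barrier for this ring cleavage, which number is that, and how many numbers could it be?

Start with the molecule, `N#CC[C@H:5]1[CH2:3][O:1][C:9]1=O`. It is a cyclic ester with a ring of four atoms. The carbonyl carbon C9 is bonded to the ring oxygen O1 and to C5. C5 carries the cyanomethyl group, and C3 is the ring's methylene, lying between C5 and O1. The products, `N#CC[CH:5]=[C:9]=O` and `[CH2:3]=[O:1]`, show what has to happen: C5-C3 breaks and O1-C9 breaks, while C5-C9 rises to a double bond and C3-O1 rises to a double bond. The ring thus falls apart into a ketene that keeps the cyanomethyl group and formaldehyde.

That leaves some plain questions. How high is the saddle point between the ring and the two fragments? How does that height change with the kind of energy quoted? And what becomes of it when the same geometries are evaluated at another level of theory?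

We need a convention before any number: energies are given in electronic energy at ωB97M-V/def2-TZVP//B3LYP-D3(BJ)/def2-SVP in the gas phase, unless something else is named, and a barrier is counted from the reactant at its lowest located minimum. On that footing, the cleavage has a barrier of 63.6 kcal/mol in electronic energy above the reactant at its lowest located minimum at ωB97M-V/def2-TZVP//B3LYP-D3(BJ)/def2-SVP in the gas phase.

Now take the kinds of energy one at a time. Zero-point energy is the vibrational energy that a molecule retains even at absolute zero. With this term included, the step has a barrier of 60.2 kcal/mol in electronic energy with zero-point energy above the reactant at its lowest located minimum at ωB97M-V/def2-TZVP//B3LYP-D3(BJ)/def2-SVP in the gas phase. Enthalpy comes next, with a barrier of 60.6 kcal/mol in enthalpy above the reactant at its lowest located minimum at ωB97M-V/def2-TZVP//B3LYP-D3(BJ)/def2-SVP in the gas phase. The free energy brings a barrier of 60.0 kcal/mol in free energy (harmonic, 1 atm) above the reactant at its lowest located minimum at ωB97M-V/def2-TZVP//B3LYP-D3(BJ)/def2-SVP in the gas phase. Changing the standard state gives a barrier of 60.0 kcal/mol in free energy (harmonic, 1 M) above the reactant at its lowest located minimum at ωB97M-V/def2-TZVP//B3LYP-D3(BJ)/def2-SVP in the gas phase. Treating the low modes differently gives a barrier of 60.0 kcal/mol in free energy (low modes after Grimme, 1 atm) above the reactant at its lowest located minimum at ωB97M-V/def2-TZVP//B3LYP-D3(BJ)/def2-SVP in the gas phase. With both changes in place, the step has a barrier of 60.0 kcal/mol in free energy (low modes after Grimme, 1 M) above the reactant at its lowest located minimum at ωB97M-V/def2-TZVP//B3LYP-D3(BJ)/def2-SVP in the gas phase.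

You can also view these kinds of energy as shifts: going from electronic energy to electronic energy with zero-point energy at B3LYP-D3(BJ)/def2-SVP in the gas phase lowers the barrier, counted from the reactant at its lowest located minimum, by 3.4 kcal/mol, and going from electronic energy to enthalpy at B3LYP-D3(BJ)/def2-SVP in the gas phase lowers the barrier, counted from the reactant at its lowest located minimum, by 3.0 kcal/mol. In the same way, going from electronic energy to free energy (harmonic, 1 atm) at B3LYP-D3(BJ)/def2-SVP in the gas phase lowers the barrier, counted from the reactant at its lowest located minimum, by 3.5 kcal/mol, and going from electronic energy to free energy (low modes after Grimme, 1 atm) at B3LYP-D3(BJ)/def2-SVP in the gas phase lowers the barrier, counted from the reactant at its lowest located minimum, by 3.6 kcal/mol. For the other standard state, going from electronic energy to free energy (harmonic, 1 M) at B3LYP-D3(BJ)/def2-SVP in the gas phase lowers the barrier, counted from the reactant at its lowest located minimum, by 3.5 kcal/mol, and going from electronic energy to free energy (low modes after Grimme, 1 M) at B3LYP-D3(BJ)/def2-SVP in the gas phase lowers the barrier, counted from the reactant at its lowest located minimum, by 3.6 kcal/mol.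

Finally, keep the structures fixed and change the level of theory. On the geometries optimised at B3LYP-D3(BJ)/def2-SVP, the saddle point's and those of the minima on both sides, the barrier in electronic energy above the reactant at its lowest located minimum in the gas phase comes to 59.9 kcal/mol at B3LYP-D3(BJ)/def2-SVP, 63.5 kcal/mol at M06-2X/6-311+G(d,p), 68.6 kcal/mol at ωB97X-D/def2-SVP and 63.6 kcal/mol at ωB97M-V/def2-TZVP. Taking the geometry's own level as the reference, in electronic energy in the gas phase, the change from B3LYP-D3(BJ)/def2-SVP to M06-2X/6-311+G(d,p)//B3LYP-D3(BJ)/def2-SVP raises the barrier, counted from the reactant at its lowest located minimum, by 3.6 kcal/mol. Likewise, in electronic energy in the gas phase, the change from B3LYP-D3(BJ)/def2-SVP to ωB97X-D/def2-SVP//B3LYP-D3(BJ)/def2-SVP raises the barrier, counted from the reactant at its lowest located minimum, by 8.6 kcal/mol.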